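`O=[N:3][N:1](O)[C:7](=O)[CH3:4]`

A ring of four reacting atoms, C4, N3, N1 and C7, is where the bonds change at the saddle point of this step: `O=[N:3][N:1](O)[C:7](=O)[CH3:4]>>O=[N:3][CH3:4].O=[C:7]=[N:1]O`. The steps classed with this one are steps that start from one molecule, taken from a public data set and computed anew; they share one pattern of bonds with it: a carbon-nitrogen bond forms, a carbon-carbon bond breaks, a nitrogen-nitrogen bond breaks and a carbon-nitrogen single bond becomes a double bond. The sorting looks at the changing bonds and at which of them share an atom, at nothing beyond in the molecule; the members hold up to 9 non-hydrogen atoms. The reactant `[CH3:4][C:7](=O)[N:1](O)[N:3]=O` is an open chain, and at its centre stands N1, a nitrogen that carries three groups. One of them is a hydroxyl group. Another is the nitroso group, whose nitrogen N3 bears a doubly bonded oxygen and has N1 as its only other neighbour. The third is the acetyl group, attached through its carbonyl carbon C7, which bears a doubly bonded oxygen and the methyl carbon C4 with its three hydrogens. One molecule splits into two. C4-C7 breaks and N1-N3 breaks. C4-N3 forms, and the methyl group now stands on the nitroso nitrogen: this product is nitrosomethane, `CN=O`. N1-C7 rises to a double bond. C7 is now bound to no other carbon and bears two double bonds, one to oxygen and one to N1, while N1 bears the hydroxyl group in the other product, the isocyanate `O=C=NO`. The two barriers told here count from the minimum at the reactant end of the path; in this class one molecule passes through the saddle point; all at B3LYP-D3(BJ)/def2-SVP in the gas phase, the geometries and harmonic frequencies too. To the electronic barrier is added the change in zero-point energy, the energy that a molecule's vibrations keep even at absolute zero. -3.2 kcal/mol: that is the correction of this step, whose barrier is 74.1 kcal/mol in electronic energy and 70.9 kcal/mol with zero-point energy. In the 55 steps counted for this class the median correction is -3.0 kcal/mol, four in five from -3.9 kcal/mol to -1.9 kcal/mol; this step's correction lies inside that range. On a further step of the class take 3.0 kcal/mol off the electronic barrier and keep a margin of 1.1 kcal/mol: that held in at least four of five counted steps. The rule's answer for this step is 71.1 kcal/mol, the calculated barrier 70.9 kcal/mol; they part by 0.2 kcal/mol: inside the margin.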